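`[Au+:2]<-1(<-[C:4](C)#[C:6]1c1c([OH:5])c(O[C@H]2[C@H](O)[C@H]([C@H](O)[C@@H](CO)[O:1]2)O)c(O)cc1O)<-[C:7]1N(C(C)C)C=CN1C(C)C`

Our organic partner is a benzene ring carrying a propynyl group, and gold holds it side-on at the alkyne carbons C4 and C6. The methyl group sits on C4, and C6 is the alkyne carbon bonded to the benzene ring. That ring also carries three hydroxyl groups and, through an ether oxygen, a sugar: a six-membered ring with O1 in it, hydroxyl groups around it and a hydroxymethyl group on the carbon next to O1. Here is the step.

`[Au+:2]<-1(<-[C:4](C)#[C:6]1c1c([OH:5])c(O[C@H]2[C@H](O)[C@H]([C@H](O)[C@@H](CO)[O:1]2)O)c(O)cc1O)<-[C:7]1N(C(C)C)C=CN1C(C)C>>[Au:2](<-[C:7]1N(C(C)C)C=CN1C(C)C)[c:6]1c2c(O)cc(c(O[C@H]3[C@H](O)[C@@H](O)[C@H](O)[C@@H](CO)[O:1]3)c2[oH+:5][c:4]1C)O`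

The step is the attack of an ortho heteroatom on an aryl alkyne bound to gold. The attacking atom is O5, the hydroxyl oxygen on the ring carbon next to the one bearing C6, and H5 is its hydrogen. In the starting complex Au2 carries a diisopropyl imidazolylidene carbene. C7 is the carbon of that ligand on gold, and it sits between the two ring nitrogens. OrbMol v2 (a neural network potential) provided the coordinates and energies. By the drawing, C4-O5 forms, and Au2-C4 breaks. The end form has a new five-membered ring holding C4, C6 and O5, fused to the benzene ring. H5 still sits on O5 there, and gold sits on C6 and C7. The complex is a cation with one charge, taken without a counterion. The sugar comes along unchanged as a substituent. This is one step of the cycle, from a complex treated as already formed.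

The drawing leaves several things open. How far has O5 come at the saddle, and has gold already let go of C4 by then? Does gold slide onto C6 as it leaves? What happens to the alkyne? Does the line through the carbene and gold hold straight? Does H5 stay in reach of the sugar oxygen O1? And what does the step cost in each direction?

Start with the attacking pair. C4-O5 is 1.88 Å at the saddle and 1.51 Å in the second minimum. Au2-C4 is 2.24 Å in the first minimum, 2.90 Å at the saddle point and 3.03 Å in the second minimum. Now the carbon that keeps the gold. In the first minimum Au2-C6 is 2.28 Å, at the transition state 2.08 Å, in the second minimum 2.05 Å. In the first minimum the angle Au2-C6-C4 is 72°, at the transition state 117°, in the second minimum 126°. Along the old alkyne, C6-C4 goes from 1.23 Å in the first minimum to 1.29 Å in the transition state and to 1.33 Å in the second minimum. At the transition state the angle C7-Au2-C6 is 177°, in the second minimum 178°. Over on the sugar, in the first minimum the distance H5···O1 is 1.8 Å, at the saddle point 1.7 Å, in the second minimum 1.7 Å.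

Now the energies. OrbMol v2 imitates ωB97M-V/def2-TZVPD, and a small network trained at this level on similar steps corrected the electronic energies. The electronic energies hold no zero-point energy. Barriers count from the starting form, in gas-phase electronic energy. The path crosses a saddle point 15.1 kcal/mol above the start. The barrier rests on one initial conformer. The second minimum sits 10.6 kcal/mol above the first. That leaves 4.5 kcal/mol for the reverse step.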